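Follow the reaction `CC[C:8](/[CH:1]=[N:2]/c1ccc(F)cc1)=[N+:5]=[N-:9]>>CC[c:8]1[cH:1][n:2](-c2ccc(F)cc2)[n:9][n:5]1` from the reactant end of its path to the product end, and state how high its barrier is and where its transition state lies.

One bond has to be made, N2-N9, and it closes the ring between the imine nitrogen N2 and the terminal diazo nitrogen N9. No bond has to be broken outright: every atom joined to a neighbour in the reactant stays joined to it in the product. What changes besides is the order of bonds already there. N2-C1 and C8-N5 drop to single bonds, and C1-C8 gains double-bond character. The step drawn here, read from left to right, is a ring closure of an alpha-diazoimine to a 1,2,3-triazole.

In the reactant the open chain runs from N2, which bears the fluorophenyl group, through C1, which bears a hydrogen, to C8, which bears the ethyl group, and on through N5 to N9. N5 carries the formal positive charge and N9 the formal negative charge of the diazo group. The drawn product has no formal charges. Its ring has five members, three of them nitrogen atoms in a row. The substituents stay in place: the ethyl group remains on C8 and the fluorophenyl group on N2. The chain ends N2 and N9 are the atoms to follow along the path.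

The level is B3LYP-D3(BJ)/def2-SVP in the gas phase, the energies are given in electronic energy and a barrier is counted from the minimum at the reactant end of the path, unless something else is named. By bond order is meant the Wiberg bond order in the IAO basis, by charge the IAO charge.

How far apart do N2 and N9 stand on the reactant side of the path? 1% of the way along the stretch of the path in which the bonds change, the electronic energy at B3LYP-D3(BJ)/def2-SVP in the gas phase lies 5.5 kcal/mol above the minimum at the reactant end of the path; N2-N9 measures 2.63 Å (bond order 0.13).

The path has a single stage.

How high is the barrier? The climb comes out as a barrier of 7.0 kcal/mol at B3LYP-D3(BJ)/def2-SVP in the gas phase, in electronic energy, above the minimum at the reactant end of the path. Beside it stands a barrier of 9.1 kcal/mol at ωB97M-V/def2-TZVP//B3LYP-D3(BJ)/def2-SVP in the gas phase, in electronic energy, above the minimum at the reactant end of the path.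

Where does the transition state lie? Judged by how far the bond change has come at the transition state, 20% (under 40% early, over 60% late), the transition state is early; the per cent of the stretch says where it lies on the way, which is another measure. 29% of the stretch of the path in which the bonds change lies before the transition state.

How far apart do N2 and N9 stand at that point of the stretch? 29% of the way along the stretch of the path in which the bonds change, the electronic energy at B3LYP-D3(BJ)/def2-SVP in the gas phase lies 7.0 kcal/mol above the minimum at the reactant end of the path; N2-N9 measures 2.29 Å (bond order 0.30). At 29% of that stretch the path is not yet at its end: the energy there lies 27.4 kcal/mol above the minimum at the product end of the path. For the step as drawn, the calculation gives a reaction energy of -20.4 kcal/mol at B3LYP-D3(BJ)/def2-SVP in the gas phase, in electronic energy, between the minima at the two ends of the path.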